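`CC(=O)[CH:4]=[N+:5]=[N-:7].CC(C)[C:9]#[CH:1]>>CC(=O)[C@H:4]1[N:5]=[N:7][C:9](C(C)C)=[CH:1]1`

`[CH2:4]=[N+:5]=[N-:7].CC(C)[C:9]#[CH:1]>>CC(C)[C:9]1=[CH:1][CH2:4][N:5]=[N:7]1`

The two reactions shown share their class: either one, taken from left to right as drawn, is a 1,3-dipolar cycloaddition of a diazo compound to an alkyne.

One group separates the two reactions: the acetyl member has an acetyl group on C4 where the hydrogen member has a hydrogen. On the left-hand side of each reaction stand two molecules. One is the diazo compound, a chain of C4, N5 and N7 with a positive formal charge on N5 and a negative one on N7. The other is an alkyne, the same in both members, with a triple bond between C1 and C9, a hydrogen on C1 and an isopropyl group on C9. On the right-hand side stands one molecule, a ring of five atoms: C4, N5, N7, C9 and C1. Two bonds are new in it, C4-C1 and N7-C9. The C4-N5 double bond of the left-hand side drops to a single bond, C1-C9 is a double bond on the right-hand side, and the formal charges on N5 and N7 are gone. The changed group sits directly on C4 on both sides, and C4 is one of the atoms whose bonds change.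

Right-hand side less left-hand side, taken between the separate, relaxed molecules of the two sides: that is either member's reaction energy; lower means further towards the negative; at 1.0 kcal/mol or less apart, two reaction energies are too close to call; the four reaction energies are electronic energies, computed for the gas phase; the structures of reactants and products were optimised once, at B3LYP-D3(BJ)/def2-SVP, and both levels use them. The acetyl member has a reaction energy of -47.6 kcal/mol at B3LYP-D3(BJ)/def2-SVP, the hydrogen member one of -56.1 kcal/mol: a difference of 8.5 kcal/mol, and the hydrogen member lies lower. The acetyl member's reaction energy at B3LYP-D3(BJ)/def2-TZVP amounts to -41.3 kcal/mol, the hydrogen member's to -50.9 kcal/mol; the difference comes to 9.6 kcal/mol, and the lower value belongs to the hydrogen member. On paper, the hydrogen member's reaction forwards and the acetyl member's backwards add up to an exchange, whose energy is the hydrogen member's reaction energy less the acetyl member's. The shifts from B3LYP-D3(BJ)/def2-SVP to B3LYP-D3(BJ)/def2-TZVP are +6.3 kcal/mol (the acetyl member) and +5.2 kcal/mol (the hydrogen member); the difference was -8.5 kcal/mol and becomes -9.6 kcal/mol: a change of 1.1 kcal/mol. For this class the count runs over 329 pairs, which draw on 315 reactions: a pair's difference changes by a median of 0.6 kcal/mol, against 5.2 kcal/mol for a reaction energy alone, both as sizes; in eight pairs out of ten the change is 1.2 kcal/mol or less; a lower member can be named at B3LYP-D3(BJ)/def2-SVP in 261 pairs: at B3LYP-D3(BJ)/def2-TZVP the same member is lower in 228, the other in 3, and the call is too close in 30; this pair was itself counted. On a further pair from this class, take the difference as it stands at B3LYP-D3(BJ)/def2-SVP and use that value at B3LYP-D3(BJ)/def2-TZVP: eight pairs out of ten stay within 1.2 kcal/mol; in 228 of the 261 ranked pairs the lower member stays the same; for a single reaction energy the median shift is 5.2 kcal/mol, two times the difference's 0.6 kcal/mol or more; the 1.2 kcal/mol reflects how the differences scatter, not how accurate either level is. Held against that rule, this pair's difference changes by 1.1 kcal/mol, within the rule's 1.2 kcal/mol; at B3LYP-D3(BJ)/def2-SVP as at B3LYP-D3(BJ)/def2-TZVP, the lower reaction energy belongs to the hydrogen member.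

How often such an estimate holds was counted on some computed cases of the class; for further cases it may hold less often.

B3LYP-D3(BJ)/def2-TZVP puts the reaction energies too high: on the same geometries ωB97M-V/def2-TZVP gives -50.1 kcal/mol for the acetyl member and -57.9 kcal/mol for the hydrogen member.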